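Bonds to sort out in `CC(=O)[CH:5]=[N+:3]=[N-:2].C1COC([C:4]#[N:7])O1>>CC(=O)[C@H:5]1[N:3]=[N:2][N:7]=[C:4]1C1OCCO1`: C5-C4 and N2-N7 form, C5-N3 drops to a single bond and C4-N7 drops to a double bond. As drawn, from left to right, this step is a 1,3-dipolar cycloaddition of a diazo compound to a nitrile. The diazo compound is a ketone: C5 carries one hydrogen and an acetyl group, and it is double-bonded to N3, which is in turn double-bonded to the terminal N2. As drawn, N3 has the formal plus charge and N2 the formal minus charge. In the nitrile, C4 is triple-bonded to N7, and N7 bears nothing else. C4 carries one substituent, a saturated five-membered ring of two oxygens and three carbons, attached through the ring carbon that stands between the two oxygens. New in the product is an uncharged five-membered ring of C5, N3, N2, N7 and C4. C5 is now a drawn stereocentre bearing its hydrogen and the acetyl group, and C4 bears the oxygen ring. The geometries come from B3LYP-D3(BJ)/def2-SVP; the barriers, electronic energies in the gas phase, count from the separated molecules. Between B3LYP-D3(BJ)/def2-SVP and B3LYP-D3(BJ)/def2-TZVP this step's barrier moves by +4.2 kcal/mol: from 16.5 kcal/mol to 20.7 kcal/mol. Over 55 steps of the class, computed alike, that change has a median of +3.5 kcal/mol; its middle eight tenths run from +2.4 kcal/mol to +7.0 kcal/mol: this step lies inside that span. For a next step of this class computed alike, add the class's median to its barrier at B3LYP-D3(BJ)/def2-SVP and allow 3.5 kcal/mol either way for the barrier at B3LYP-D3(BJ)/def2-TZVP: the sum lay that near in eight of ten or more of the steps counted. Taken as it is, this step's barrier at B3LYP-D3(BJ)/def2-SVP misses the one at B3LYP-D3(BJ)/def2-TZVP by 4.2 kcal/mol; adding the median gives 20.0 kcal/mol and leaves 0.7 kcal/mol: within the allowance. The 55 steps counted include this step.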